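The reactant `O=[S:4]1(=O)[CH2:8][CH:5]=[CH:6][C@@H:7]1C1CCC1` is a cyclic sulfone with a five-membered ring. Its ring atoms are S4, C8, C5, C6 and C7. S4 carries two oxygens and is bonded to both C7 and C8. C8 is a methylene carbon. C7 is a saturated ring carbon, and it bears one hydrogen and the cyclobutyl group. C5 and C6 are joined by the ring's only carbon-carbon double bond, with C5 next to C8 and C6 next to C7. The cyclobutyl group therefore stands on a carbon bonded directly to sulfur, and it is the only substituent on the ring carbons.

The two sides of the reaction show what has to change. C8-S4 breaks, C7-S4 breaks, and sulfur dioxide, `O=S=O`, leaves. C8-C5 rises to a double bond, C6-C7 rises to a double bond, and C5-C6 drops to a single bond. The same bonds change on both paths, and the fork lies in the geometry of the new C6-C7 double bond. One path, `O=[S:4]1(=O)[CH2:8][CH:5]=[CH:6][C@@H:7]1C1CCC1>>O=[S:4]=O.C1CC(/[CH:7]=[CH:6]/[CH:5]=[CH2:8])C1`, ends in the E-alkene `C=C/C=C/C1CCC1`. The other, `O=[S:4]1(=O)[CH2:8][CH:5]=[CH:6][C@@H:7]1C1CCC1>>O=[S:4]=O.C1CC(/[CH:7]=[CH:6]\[CH:5]=[CH2:8])C1`, ends in the Z-alkene `C=C/C=C\C1CCC1`.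

From the structures alone, one would expect the sense of rotation at C7 to fix that geometry. The forecaster reasoned that an outward turn of the cyclobutyl group would give the E-alkene, and that an inward turn would give the Z-alkene. On the inward path the group should press toward the hydrogens on C8 and sit close to the oxygens of the departing sulfur dioxide. On the outward path it should move into open space. The forecaster argued that a plain hydrocarbon ring would offer no lone pair or polar group to favour the inward motion. The forecaster expected that the E-alkene path would have the lower barrier, and it guessed a definite size for the penalty of the inward turn.

Unless something else is named, an energy here is an electronic energy at ωB97M-V/def2-TZVP on geometries from B3LYP-D3(BJ)/def2-SVP in the gas phase, and a barrier is counted from the reactant at its lowest located minimum. The blind forecast that the E-alkene path would have the lower barrier holds: the barrier in electronic energy above the reactant at its lowest located minimum at ωB97M-V/def2-TZVP//B3LYP-D3(BJ)/def2-SVP in the gas phase on the E-alkene path, 32.7 kcal/mol, is lower than that on the Z-alkene path, 37.3 kcal/mol. As for the size of the separation, the blind forecast of 3.0 kcal/mol for the gap by which the E-alkene path would lie below the other, both barriers taken in electronic energy above the reactant at its lowest located minimum at ωB97M-V/def2-TZVP//B3LYP-D3(BJ)/def2-SVP in the gas phase, came out 1.6 kcal/mol too small, which counts as a hit.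

The two transition states can now be set beside each other. For that comparison, the charges are IAO charges and the bond orders are of Wiberg's kind, in the IAO basis, at B3LYP-D3(BJ)/def2-SVP. The transition state is central in both paths. Going through the breaking bonds and the atoms that carry them, the two paths are about the same in the share of its change in bond order that C8-S4 has made, the share of its change in bond order that C7-S4 has made, the charge on C8, the charge on C7 and the charge on S4, all at the transition state.

The two products differ in the geometry at C6-C7. Beyond the saddle points, the two sides of each reaction can be compared, and the reaction energy in electronic energy between the separate, relaxed molecules of the two sides at ωB97M-V/def2-TZVP//B3LYP-D3(BJ)/def2-SVP in the gas phase on the Z-alkene path, 18.5 kcal/mol, is higher than that on the E-alkene path, 17.1 kcal/mol.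

Returning to the barriers, the barrier in electronic energy above the reactant at its lowest located minimum at ωB97M-V/def2-TZVP//B3LYP-D3(BJ)/def2-SVP in the gas phase of the E-alkene path lies 4.6 kcal/mol below that of the Z-alkene path. The E-alkene path is favoured over the Z-alkene path, of the paths computed. The same two saddle points also carry energies from the method that produced their geometries, and there the barrier in electronic energy above the reactant at its lowest located minimum at B3LYP-D3(BJ)/def2-SVP in the gas phase on the Z-alkene path, 22.9 kcal/mol, is higher than that on the E-alkene path, 17.9 kcal/mol.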